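`CO[C:9]1=[N:3][C@H:2](c2ccccc2Cl)[CH2:1]1`

Four bonds concern us, C1-C2, C1-C9, N3-C2 and C9-N3, and here they are on the board: `CO[C:9]1=[N:3][C@H:2](c2ccccc2Cl)[CH2:1]1>>CO[C:9](/[N:3]=[CH:2]\c1ccccc1Cl)=[CH2:1]`. Let us read them one at a time. C1-C2 breaks, and it is the one bond that is lost outright. No new bond forms between atoms that were apart. C1-C9 rises to a double bond, N3-C2 rises to a double bond, and C9-N3 drops to a single bond. The reactant is a four-membered ring with one nitrogen in it, and the product is an open chain.

The step drawn here, read from left to right, is a four-electron ring opening of a 1-azetine.

Now the groups on the reacting atoms. C9 carries the methoxy group, C2 carries the ortho-chlorophenyl ring and a hydrogen, and C1 is a methylene carbon. N3 carries no substituent. That leaves us several open questions. How long is C1-C2 when the system reaches the transition state? Do the other three bonds shift along with it? Which end of the breaking bond takes up electrons? And where between reactant and product does the saddle point lie?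

We begin with the length. The calculation has C1-C2 at 1.57 Å at the reactant end of the path and C1-C2 at 2.22 Å at the transition state.

To put figures on the bonding, we need a convention: the bond orders are of Wiberg's kind, in the IAO basis and the charges are IAO charges, at B3LYP-D3(BJ)/def2-SVP. How far has the breaking bond gone? We read a bond order of 0.49 for C1-C2 at the transition state, and C1-C2 has covered 52% of the way to its product bond order. The three neighbouring bonds carry a bond order of 1.27 for C1-C9, a bond order of 1.32 for N3-C2 and a bond order of 1.45 for C9-N3.

Next we look at the two ends of the breaking bond. The methylene end has -0.29 e on C1 at the reactant end of the path and -0.38 e on C1 at the transition state. The aryl-bearing end has 0.02 e on C2 at the reactant end of the path and 0.07 e on C2 at the transition state.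

Where does this structure stand on the path? The saddle point is central. Is there any intermediate stage to draw on the board? The path has a single stage.

That brings us to the energies, and we fix the convention for them: barriers are counted from the reactant at its lowest located minimum; unless something else is named they are given in free energy (harmonic, 1 atm), in the gas phase, at ωB97M-V/def2-TZVP//B3LYP-D3(BJ)/def2-SVP. How high is the climb? The computed profile has a barrier of 41.2 kcal/mol in free energy (harmonic, 1 atm) above the reactant at its lowest located minimum at ωB97M-V/def2-TZVP//B3LYP-D3(BJ)/def2-SVP in the gas phase. And where does the step end? For the open chain against the ring we have a reaction energy in free energy (harmonic, 1 atm) between the separate, relaxed molecules of the two sides at ωB97M-V/def2-TZVP//B3LYP-D3(BJ)/def2-SVP in the gas phase that comes to 9.1 kcal/mol.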